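`CC[C@]1(C)C[C@H:4]2[CH:6]=[CH:9][C@@H:1]1[N:7]=[N:2]2`

C1 carries N7 and stands next to a quaternary carbon bearing an ethyl group and a methyl group. C4 carries N2 and stands next to a methylene group. The two nitrogens are joined by a double bond, and a second double bond links C6 and C9, with C6 on C4 and C9 on C1. The carbon skeleton is a six-membered ring. The step as drawn is `CC[C@]1(C)C[C@H:4]2[CH:6]=[CH:9][C@@H:1]1[N:7]=[N:2]2>>CC[C@]1(C)C[CH:4]=[CH:6][CH:9]=[CH:1]1.[N:2]#[N:7]`. As drawn, from left to right, this step is a retro-Diels-Alder loss of dinitrogen from the bicyclic adduct of an azine and an alkene.

Two bonds break, C4-N2 and N7-C1, and N2 and N7 leave as dinitrogen. In the ring as drawn, C4-C6 rises to a double bond, C1-C9 rises to a double bond and C9-C6 drops to a single bond; in the departing dinitrogen, N2-N7 rises to a triple bond.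

What would one expect from these structures? The forecaster reasoned that both carbon-nitrogen bonds would stretch in one motion through a single transition state. The forecaster argued that the quaternary neighbour would press on N7-C1 and that this bond should lead C4-N2 by a small margin. The forecaster expected a strongly exothermic step, so the transition state should resemble the reactant and lie early. The forecaster reasoned that growing conjugation in the diene would assist the bond breaking and ease the barrier.

Now to the calculation. Energies are given in electronic energy at B3LYP-D3(BJ)/def2-SVP in the gas phase, unless something else is named, and a barrier is counted from the minimum at the reactant end of the path. For the bonds, bond orders are Wiberg bond orders in the IAO basis.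

Where on the path does the transition state lie? The transition state lies at 25% of the stretch of the path in which the bonds change. Look there at C4-N2 and N7-C1: at 25% of the stretch of the path in which the bonds change the electronic energy at B3LYP-D3(BJ)/def2-SVP in the gas phase is 6.8 kcal/mol above the minimum at the reactant end of the path, with C4-N2 at 1.83 Å (bond order 0.58), N7-C1 at 1.82 Å (0.60).

Do C4-N2 and N7-C1 change one after the other, or do they move as a pair? The blind forecast that N7-C1 would change before C4-N2 along the path does not hold: along the path C4-N2 and N7-C1 change together. C4-N2 reaches half of its change at 33% of the stretch of the path in which the bonds change, and N7-C1 reaches half of its change at 34% of that stretch. Regarding the shape of the path, the blind forecast that the path would run in one stage holds: along the path the bonds change in one stage. The blind forecast that the transition state would be early holds: judged by how far the bond changes have come at the transition state, 37% on average (under 40% early, over 60% late), the transition state is early; the per cent of the stretch says where it lies on the way, which is another measure.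

How high is the climb? The calculation gives a barrier in electronic energy above the minimum at the reactant end of the path at ωB97M-V/def2-TZVP//B3LYP-D3(BJ)/def2-SVP in the gas phase that comes to 10.2 kcal/mol. Beside it stands a barrier in electronic energy above the minimum at the reactant end of the path at B3LYP-D3(BJ)/def2-SVP in the gas phase that comes to 6.8 kcal/mol. The blind forecast of 28.0 kcal/mol for the barrier in electronic energy above the minimum at the reactant end of the path at B3LYP-D3(BJ)/def2-SVP in the gas phase lies 21.2 kcal/mol over the calculated value.

Return now to C4-N2 and N7-C1: at 100% of the stretch of the path in which the bonds change the electronic energy at B3LYP-D3(BJ)/def2-SVP in the gas phase is 25.0 kcal/mol below the minimum at the reactant end of the path, with C4-N2 at 2.58 Å (bond order 0.04), N7-C1 at 2.51 Å (0.05). At 100% of that stretch the path is not yet at its end: the energy there lies 12.3 kcal/mol above the minimum at the product end of the path. The step has a reaction energy of -37.3 kcal/mol in electronic energy between the minima at the two ends of the path at B3LYP-D3(BJ)/def2-SVP in the gas phase.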